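Question: which bonds does this step change, between which atoms, and what does the calculation give for it?

In the reactant `CC[N+:2](=[CH2:6])[C-:4](C#N)[C:8](C(C)(C)C)=[O:3]`, N2 carries an ethyl group and the methylene end C6, joined to it by a double bond, and N2 bears the formal positive charge. Bonded to N2 is C4, which bears the formal negative charge and carries a cyano group and the acyl carbon C8. C8 in turn holds a tert-butyl group and the carbonyl oxygen O3. The product is `CC[N:2]1[CH2:6][O:3][C:8](C(C)(C)C)=[C:4]1C#N`. As drawn, from left to right, this step is a ring closure of an acyl azomethine ylide to a 4-oxazoline.

The reactant is an open chain. The product is a neutral molecule with one five-membered ring, and that ring contains one nitrogen and one oxygen. Its atoms run from N2 through C6, O3, C8 and C4 back to N2. The new bond is C6-O3, between the methylene carbon and the carbonyl oxygen, and no atom loses a bonded partner. N2-C6 drops to a single bond. C8-O3 also drops to a single bond. C4-C8 rises to a double bond, which places the cyano group and the tert-butyl group on the two ends of a ring alkene.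

The comparison is of electronic energies in the gas phase; by reaction energy is meant the difference between the reactant and the product, each at its lowest located minimum; both levels are run on one set of geometries, from B3LYP-D3(BJ)/def2-SVP. For this step the calculation gives a reaction energy of -9.9 kcal/mol at M06-2X/def2-TZVP and of -11.2 kcal/mol at ωB97M-V/def2-TZVP: the reaction energy shifts by -1.3 kcal/mol. Among the 55 steps counted for this class, the shift has a median of -1.2 kcal/mol, eight of ten from -1.5 kcal/mol to -0.7 kcal/mol; this step is among those counted and lies inside that span. For a further step in this class, the reaction energy at ωB97M-V/def2-TZVP is estimated as the one at M06-2X/def2-TZVP less 1.2 kcal/mol, with a margin of 0.5 kcal/mol (how far that span reaches from its median); the margin is on the shift between the two levels alone, not on how accurate either level is. This step by the rule: -9.9 kcal/mol less 1.2 kcal/mol comes to -11.1 kcal/mol, against -11.2 kcal/mol at ωB97M-V/def2-TZVP, 0.1 kcal/mol away, inside the margin; the rule aside, 1.3 kcal/mol separates the value at M06-2X/def2-TZVP from the value at ωB97M-V/def2-TZVP.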